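Take a look at the reaction as drawn: `CC(C)C/[C:5]([CH:9]=[CH2:6])=[CH:1]/[C:3](C)=[C:7]=O>>CC(C)C[C:5]1=[CH:9][CH2:6][C:7](=O)[C:3](C)=[CH:1]1`. Start with the two atoms at the ends of the chain. C7 is the central carbon of a ketene group, double-bonded to oxygen and to C3, and C3 carries a methyl group. C6 is a methylene end, double-bonded to C9. Between them stand C1, which carries one hydrogen, and C5, which carries an isobutyl group.

As drawn, from left to right, this step is a six-electron ring closure of a dienylketene to a cyclohexa-2,4-dienone.

What has to change? C7-C6 forms, and the product holds a six-membered ring. C3-C1 and C5-C9 rise to double bonds. C7-C3, C1-C5 and C9-C6 drop to single bonds. So you have three questions. How far has the new bond come at the transition state? What has happened along the chain by then? And how high is the climb?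

By bond order is meant the Wiberg bond order in the IAO basis, by charge the IAO charge, at B3LYP-D3(BJ)/def2-SVP. The optimised saddle point has a C7-C6 distance of 2.26 Å at the transition state, and the finished bond stands at a C7-C6 distance of 1.52 Å at the product end of the path. How far along is that? C7-C6 has covered 25% of the way to its product bond order at the transition state. And the chain? The transition state carries a C3-C1 bond order of 1.25 and a C5-C9 bond order of 1.23. The remaining three bonds along the chain carry a C7-C3 bond order of 1.45, a C1-C5 bond order of 1.55 and a C9-C6 bond order of 1.63.

Does charge shift at the two ends of the new bond? The reactant has 0.43 e on C7 at the reactant end of the path and -0.29 e on C6, and the saddle point has 0.38 e on C7 at the transition state and -0.32 e on C6.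

Where does this point lie on the path? The saddle point is early, and the path has a single stage.

Now the height. The level is ωB97M-V/def2-TZVP//B3LYP-D3(BJ)/def2-SVP in the gas phase and the energies are given in electronic energy, unless something else is named; a barrier is counted from the minimum at the reactant end of the path. The climb comes out as a barrier in electronic energy above the minimum at the reactant end of the path at ωB97M-V/def2-TZVP//B3LYP-D3(BJ)/def2-SVP in the gas phase that comes to 9.5 kcal/mol. And where does the step end? The calculation closes it with a reaction energy of -36.3 kcal/mol in electronic energy between the minima at the two ends of the path at ωB97M-V/def2-TZVP//B3LYP-D3(BJ)/def2-SVP in the gas phase.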